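The groups on the reacting atoms can be read off the drawing: `F[C:1]F.C[C:4]1=[CH:6]CCC1=O>>C[C@:4]12C(=O)CC[C@H:6]1[C:1]2(F)F`.

The step drawn here, read from left to right, is an addition of a singlet carbene to an alkene (cyclopropanation).

What are the two molecules on the left? The carbene `F[C:1]F` is difluorocarbene, and its carbon, C1, carries two fluorine atoms. The alkene `CC1=CCCC1=O` is a cyclopentenone: a five-membered ring that holds a ketone and one carbon-carbon double bond.

What sits at the two alkene carbons? C4 carries a methyl group and is bonded directly to the ketone carbon, and it holds no hydrogen. C6 carries one hydrogen. The two ends of the double bond are thus substituted unequally, and the ketone stands on the side of C4.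

Which bonds change between the two sides? C1-C4 forms, and C1-C6 forms, so C1 is the one atom that gains two new bonds. C4-C6 drops to a single bond. None of the bonds in the drawing breaks.

What stands on the right? The product `C[C@:4]12C(=O)CC[C@H:6]1[C:1]2(F)F` is one molecule, a bicyclic ketone, in which a three-membered ring is fused to the five-membered ring. The atoms of the new ring are C1, C4 and C6, and the two rings share the edge C4-C6. Both C4 and C6 are drawn as stereocentres.

Both reaction energies are taken between the separate, relaxed molecules of the two sides, the reactant side's energy being taken off the product side's; energies, geometries and harmonic frequencies alike come from B3LYP-D3(BJ)/def2-SVP, gas phase; throughout this class two molecules become one.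

In electronic energy the reaction energy is -50.4 kcal/mol, with zero-point energy -46.3 kcal/mol: this step's correction comes to +4.1 kcal/mol.

Zero-point energy is what vibrations hold even at absolute zero; where two molecules join, part of their translation and rotation turns into new vibrations, which add to the product side's zero-point energy.

Class aside, over 22,029 computed steps in which two molecules become one, none larger than 28 non-hydrogen atoms, the corrections have their median at +4.5 kcal/mol; +3.4 kcal/mol to +5.6 kcal/mol holds four in five; a step of an unknown class can go by this: add 4.5 kcal/mol to its electronic reaction energy, give or take 1.1 kcal/mol. That count is mostly of cycloadditions, though, and a whole class of any kind can lie outside its margin.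

+4.0 kcal/mol is the median correction of 134 counted steps of this one class; four in five of them lie from +3.6 kcal/mol to +4.3 kcal/mol; the step told here stands inside that range.

The finer rule puts the reaction energy with zero-point energy of a further step of the class at its electronic reaction energy plus 4.0 kcal/mol, margin 0.4 kcal/mol, as far as that range reaches from the median; both margins are on the correction between the two kinds of energy, neither on the level's own error.

This step by the coarser rule: -45.9 kcal/mol, against -46.3 kcal/mol from the calculation, a gap of 0.4 kcal/mol, inside that rule's margin of 1.1 kcal/mol.

With the class known, -50.4 kcal/mol plus 4.0 kcal/mol comes to -46.4 kcal/mol, which leaves 0.1 kcal/mol to the computed -46.3 kcal/mol, inside the class's margin of 0.4 kcal/mol; of the two the class's rule lands nearer.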